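`C=C(C)[N+:9](C)([O-:5])[CH3:2]`

C2-O5 to make, C2-N9 to break: `C=C(C)[N+:9](C)([O-:5])[CH3:2]>>C=C(C)[N:9](C)[O:5][CH3:2]`. A carbon-oxygen bond forms and a carbon-nitrogen bond breaks: this step and the other members of its class, steps that start from one molecule, taken from a public data set and computed anew, share this pattern of bonds. In the steps of one class the same bonds change and the same ones share an atom; the members have at most 10 non-hydrogen atoms.

The starting molecule is an amine oxide. Its nitrogen, N9, carries four groups: the methyl group built on C2, a second methyl group, an isopropenyl group attached through its central alkene carbon, and the oxygen O5. As drawn, N9 bears a formal positive charge and O5 a formal negative charge. O5 has N9 as its sole bonding partner. C2 is a methyl carbon with three hydrogens, and N9 is the sole heavy atom bonded to it. N9 is the atom that C2 and O5 share, which places the carbon and the oxygen on the same nitrogen in the reactant. The methyl carbon changes partners within one molecule: C2-N9 breaks and C2-O5 forms in the same step, and no other molecule takes part. New in the product is a methoxy group on nitrogen: O5 now bears C2 and N9, N9 bears three groups, and neither atom carries a formal charge.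

The geometries come from B3LYP-D3(BJ)/def2-SVP; the barriers, electronic energies in the gas phase, count from the minimum at the reactant end of the path. Between B3LYP/def2-SVP and B3LYP-D3(BJ)/def2-SVP this step's barrier moves by +0.9 kcal/mol: from 51.0 kcal/mol to 51.9 kcal/mol. Among the 145 steps of its class computed alike the median move is +0.8 kcal/mol; between +0.2 kcal/mol and +1.2 kcal/mol lie eight of ten: this step lies inside that span. The barrier at B3LYP-D3(BJ)/def2-SVP of a next step computed alike is estimated by its barrier at B3LYP/def2-SVP with the class's median added, give or take 0.6 kcal/mol: of the steps counted, eight of ten or more bear that out. Taken as it is, this step's barrier at B3LYP/def2-SVP misses the one at B3LYP-D3(BJ)/def2-SVP by 0.9 kcal/mol; adding the median gives 51.8 kcal/mol and leaves 0.1 kcal/mol: within the allowance. This step is itself among the 145 steps counted.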